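`C[CH:7]=[C:8](O)O.N[CH:4]=[O:1]`

Notes on this one, for later. Start with what sits where. On the alkene, C7 carries a methyl group and one hydrogen, and C8 carries two hydroxyl groups. On formamide, C4 carries an amino group and one hydrogen, and it is double-bonded to O1. C7 and C8 are the two ends of one drawn double bond, and C4 and O1 are the two ends of the other.

The reaction as drawn: `C[CH:7]=[C:8](O)O.N[CH:4]=[O:1]>>C[CH:7]1[O:1][CH:4](N)[C:8]1(O)O`.

The product has a four-membered ring. In that ring O1 sits between C7 and C4, and C8 sits between C7 and C4 on the other side. The methyl group stays on C7, the amino group stays on C4, and both hydroxyl groups stay on C8. Two bonds form, C8-C4 and C7-O1. C8-C7 drops to a single bond, and C4-O1 drops to a single bond.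

One convention to keep straight: by bond order is meant the Wiberg bond order in the IAO basis, by charge the IAO charge.

From the structures alone, a thermal addition of two pi systems into a four-membered ring should be disfavoured by orbital symmetry. The forecaster reasoned that a concerted synchronous path was unlikely for that reason. The forecaster reasoned that the two hydroxyl groups would push electron density onto C7. It reasoned that C8 would be the carbon to carry positive charge. The forecaster thought the amino group would make O1 electron-rich and leave C4 only a weak electrophile. The forecaster reasoned that the new bonds would pair C7 with that electron-rich oxygen and C8 with the carbonyl carbon. The forecaster concluded that neither bond would get a clean match of nucleophile and electrophile. The forecaster reasoned that both problems would show up in the barrier and put a figure on it. The forecaster expected a single transition state with C8-C4 forming first, because it took those two carbons to carry the largest coefficients of their pi systems, which is mistaken for the alkene's HOMO, where the larger coefficient is on C7. C7-O1 should lag and should complete on the way down. The transition state should lie roughly midway in overall progress. The descent should run in one continuous stage with no hidden intermediate.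

Now the path itself, from the reactant end onward. The level is B3LYP-D3(BJ)/def2-SVP in the gas phase and the energies are given in electronic energy, unless something else is named; a barrier is counted from the complex of the two partners. The pair to watch is C8-C4 and C7-O1, the two bonds that form.

On the climb, at 4% of the stretch of the path in which the bonds change the electronic energy at B3LYP-D3(BJ)/def2-SVP in the gas phase is 36.7 kcal/mol above the complex of the two partners, with C8-C4 at 2.20 Å (bond order 0.08), C7-O1 at 2.33 Å (0.03).

Where does the transition state lie? The transition state comes at 42% of the stretch of the path in which the bonds change. The molecule at that saddle point is the next thing to look at, with the same two bonds in view.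

There, at 42% of the stretch of the path in which the bonds change the electronic energy at B3LYP-D3(BJ)/def2-SVP in the gas phase is 66.9 kcal/mol above the complex of the two partners, with C8-C4 at 1.84 Å (bond order 0.50), C7-O1 at 2.13 Å (0.28).

The point at 42% of that stretch is not the path's end: its energy stands 56.3 kcal/mol above the minimum at the product end of the path. The step carries a reaction energy in electronic energy between the minima at the two ends of the path at B3LYP-D3(BJ)/def2-SVP in the gas phase that comes to 10.6 kcal/mol.

How high is the step, then? The calculation gives a barrier of 66.9 kcal/mol in electronic energy above the complex of the two partners at B3LYP-D3(BJ)/def2-SVP in the gas phase. Beside it stands a barrier of 64.8 kcal/mol in electronic energy above the complex of the two partners at ωB97M-V/def2-TZVP//B3LYP-D3(BJ)/def2-SVP in the gas phase. On that height, the blind forecast of 42.0 kcal/mol for the barrier in electronic energy above the complex of the two partners at B3LYP-D3(BJ)/def2-SVP in the gas phase lies 24.9 kcal/mol under the calculated value. The blind forecast that the transition state would be central holds: judged by how far the bond changes have come, the transition state is central.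

Do the two bonds change together or one after the other? C8-C4 is half changed at 40% of the stretch of the path in which the bonds change, and C7-O1 is half changed at 51% of that stretch. On the sequence, the blind forecast that C8-C4 would change before C7-O1 along the path has the numbers leaning in its favour: they put C8-C4 ahead, though not by enough on every measure for a firm call. The forecast that the path would run in one stage holds: along the path the bonds change in one stage.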